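Start with the drawing of case A, `CN(C)c1ccc2c(c1)n[c:2]([NH2:10])[c:11](-[c:6]1[cH:4]ccc(Cl)[c:9]1[Cl:5])[cH:1]2`, for your question on what it takes to swing each dichlorophenyl ring through. From the dimethylamino group at the far end, walk across the benzene ring into the fused pyridine ring, then on to C11, where the dichlorophenyl ring hangs by C6. The source of both geometries and energies is OrbMol v2 (a neural network potential). Case B, `C=[C:13](c1c(-c2ccc(Cl)cc2Cl)[nH]c2ccccc12)[c:16]1c2ccccc2[nH:17][c:18]1-[c:15]1[cH:14]cc(Cl)c[c:19]1Cl`, begins at its methylidene group: from C13, which also carries a second indole, step into the first indole at C16, then on to C18 beside N17, where another dichlorophenyl ring hangs by C15. The step, each time, is a rotation around the bond that joins two aromatic rings, through the flat form. Both axes have a dichlorophenyl ring on one side. The partner differs: the pyridine ring of a quinoline in case A, the pyrrole ring of an indole in case B.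

Whenever you meet a drawing of this kind, first list the atoms around the axis, then see which pairs meet as the rings pass. Begin with the quinoline. Of the four atoms beside the axis of case A, C2 bears an amino group, C1 bears a hydrogen, C9 bears a chlorine and C4 bears a hydrogen. Going through the plane brings C9 of case A past C1 and C4 past C2. The twist of one ring against the other of case A reads 6° at the transition state, against about 70° at the start and about 85° at the end. The group joined through C2-N10 of case A turns as well. Where C9 of case A passes C1, Cl5···H1 closes to 2.25 Å at the transition state, and where C4 of case A passes C2, the nearest approach is H4···H10 at 1.84 Å. At the transition state the torsion angle C9-C6-C11-C2 of case A comes to 173°. C6-C11 of case A moves from 1.49 Å through 1.51 Å at the saddle point to 1.49 Å. The angle C9-C6-C11 of case A goes from 122° at the start to 126° at the saddle point and to 121° at the end.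

Now run the same routine on the indole. Around C18-C15 of case B, N17 bears a hydrogen, C16 bears an alkene or imine carbon, C14 bears a hydrogen and C19 bears a chlorine. At the saddle point C16 of case B faces C14 and N17 faces C19. The twist about C18-C15 of case B reads 10° at the saddle, against about 35° at the start and about 55° at the end. Where C16 of case B passes C14, C13···H14 closes to 2.29 Å in the transition structure.

Next, put energies on those pictures. The zero is the first minimum, with gas-phase electronic energy. The computation yields a barrier of 17.9 kcal/mol for case A and a barrier of 5.2 kcal/mol for case B. A single starting conformer stands behind each barrier. The end minus the start of case A is 0.0 kcal/mol, too little to call one the lower. One way over the top was computed per molecule, and more may exist. The second minimum of case B sits 3.2 kcal/mol above the first. The potential approximates ωB97M-V/def2-TZVPD. Set the two results side by side on the page. Case A has the higher barrier, 12.7 kcal/mol above that of case B. Before you pin that gap on the axis alone, look along each drawing to the dimethylamino group of case A and the second indole of case B. The molecules differ in more than the groups next to the axis.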